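Two small molecules meet in this case, and the drawings already say much about them. One partner, `C[C:8]#[N+:7][O-:4]`, carries a methyl group on C8. C8 is triply bonded to N7, which bears the formal positive charge, and N7 is bonded to O4, which bears the formal negative charge. The other partner, `CO/[CH:3]=[CH:5]/C#N`, has a double bond between C3 and C5, with a methoxy group on C3 and a cyano group on C5. Each molecule offers two reacting ends, C8 and O4 on the one side, C3 and C5 on the other, and joining them closes a five-membered ring in either of two ways.

The names of the two paths say where the cyano-bearing carbon C5 ends up: bonded to C8 or bonded to O4. The cyano-bearing carbon at carbon path makes the new bonds C8-C5 and O4-C3 and leads to `CO[C@@H:3]1[O:4][N:7]=[C:8](C)[C@H:5]1C#N`, where the methoxy-bearing C3 is bonded to the ring oxygen O4. The cyano-bearing carbon at oxygen path makes the new bonds C8-C3 and O4-C5 and leads to `CO[C@H:3]1[C:8](C)=[N:7][O:4][C@@H:5]1C#N`, where the methoxy-bearing C3 is bonded to C8, which keeps its methyl group. On both paths C3-C5 drops to a single bond, and both drawn rings have N7 doubly bonded to C8 and singly bonded to O4.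

The forecaster reasoned that C8 would be the electrophilic end of the dipole and O4 its nucleophilic end. It expected the methoxy group and the cyano group to polarise the alkene in one direction, with C5 as the nucleophilic carbon and C3 as the electrophilic one. The matched pairing should therefore join C8 to C5 and O4 to C3. The forecaster argued that the rival pairing would oppose the polarisation of both partners. It also reasoned that bringing the methyl group on C8 against the methoxy group would be a worse arrangement than pairing C8 with the cyano-bearing carbon. The forecaster expected that the cyano-bearing carbon at carbon path would have the lower barrier, and it guessed a size for the gap between the two barriers.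

Barriers are counted from the separated molecules; unless something else is named they are given in electronic energy, in the gas phase, at ωB97M-V/def2-TZVP//B3LYP-D3(BJ)/def2-SVP. The blind forecast that the cyano-bearing carbon at carbon path would have the lower barrier holds: the barrier in electronic energy above the separated molecules at ωB97M-V/def2-TZVP//B3LYP-D3(BJ)/def2-SVP in the gas phase on the cyano-bearing carbon at carbon path, 12.1 kcal/mol, is lower than that on the cyano-bearing carbon at oxygen path, 19.5 kcal/mol. As for the size of the separation, the blind forecast of 3.5 kcal/mol for the gap by which the cyano-bearing carbon at carbon path would lie below the other, both barriers taken in electronic energy above the separated molecules at ωB97M-V/def2-TZVP//B3LYP-D3(BJ)/def2-SVP in the gas phase, came out 3.9 kcal/mol too small.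

Stated directly, the barrier in electronic energy above the separated molecules at ωB97M-V/def2-TZVP//B3LYP-D3(BJ)/def2-SVP in the gas phase of the cyano-bearing carbon at oxygen path lies 7.4 kcal/mol above that of the cyano-bearing carbon at carbon path. The cyano-bearing carbon at carbon path is favoured over the cyano-bearing carbon at oxygen path, of the paths computed. Beside these stands a second pair of barriers: the barrier in electronic energy above the separated molecules at B3LYP-D3(BJ)/def2-SVP in the gas phase on the cyano-bearing carbon at oxygen path, 14.4 kcal/mol, is higher than that on the cyano-bearing carbon at carbon path, 8.5 kcal/mol. Turning to the closed rings, the reaction energy in electronic energy between the separate, relaxed molecules of the two sides at ωB97M-V/def2-TZVP//B3LYP-D3(BJ)/def2-SVP in the gas phase on the cyano-bearing carbon at oxygen path, -36.3 kcal/mol, is higher than that on the cyano-bearing carbon at carbon path, -46.3 kcal/mol.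

What separates the two transition states? The transition state of each path holds a ring of five reacting atoms: C8, N7, O4 and the two alkene carbons. Bond orders are Wiberg bond orders in the IAO basis and charges are IAO charges, at B3LYP-D3(BJ)/def2-SVP. The transition state is early in both paths. The optimised structure of one shows lengths of 2.20 Å for C8-C5 and 2.27 Å for O4-C3 at the transition state of the cyano-bearing carbon at carbon path. Its rival shows lengths of 2.04 Å for C8-C3 and 2.32 Å for O4-C5 at the transition state of the cyano-bearing carbon at oxygen path. Within that rival, C8-C3 is further along than O4-C5 at the transition state of the cyano-bearing carbon at oxygen path.

The charges can now be taken atom by atom. At C8, the charge on C8 at the transition state of the cyano-bearing carbon at oxygen path, 0.04 e, is more negative than that at the transition state of the cyano-bearing carbon at carbon path, 0.07 e. The alkene carbons come next, with C5 with a charge of -0.26 e at the transition state of the cyano-bearing carbon at carbon path and C3 with a charge of 0.14 e. The counterpart structure has C5 with a charge of -0.22 e at the transition state of the cyano-bearing carbon at oxygen path and C3 with a charge of 0.08 e. At the oxygen end, the charge on O4 at the transition state of the cyano-bearing carbon at oxygen path, -0.30 e, is more positive than that at the transition state of the cyano-bearing carbon at carbon path, -0.37 e. Does the charge on O4 at the transition state go along with the barrier in this pair?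

In this pair the lower barrier in electronic energy above the separated molecules at ωB97M-V/def2-TZVP//B3LYP-D3(BJ)/def2-SVP in the gas phase goes with the more negative charge on O4 at the transition state.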